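Start with what the drawing can vouch for. Both reactions use the same ring, `C[C:8]1=[CH:5]C[CH:7]=[CH:4]1`, a five-membered diene with a methyl group on C8, next to the reacting end C5. The partner is an aldehyde, `[O:6]=[CH:2]C(F)(F)F` in one member and `C[CH:2]=[O:6]` in the other. In each, O6 is doubly bonded to C2, and C2 carries the group that varies. Two bonds must form, C5-C2 and C7-O6, as the labelled reaction of the trifluoromethyl member lays out: `C[C:8]1=[CH:5]C[CH:7]=[CH:4]1.FC(F)(F)[CH:2]=[O:6]>>C[C:8]1=[CH:4][C@@H:7]2C[C@H:5]1[C@@H:2](C(F)(F)F)[O:6]2`. The change, trifluoromethyl against methyl, therefore sits directly on an atom that takes a new bond. The reacting atoms form a ring of six atoms, and the transition state is exo in both members.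

What should such a change do? The forecaster reasoned that a methyl group on C2 would donate weakly and leave C2 less electrophilic. It reasoned that three fluorines would withdraw strongly and make C2 markedly more electrophilic. The forecaster judged that this electronic effect would dominate the gap. The forecaster expected the trifluoromethyl member to have the lower barrier and guessed a size for the gap.

Unless something else is named, an energy here is an electronic energy at ωB97M-V/def2-TZVP on geometries from B3LYP-D3(BJ)/def2-SVP in the gas phase, and a barrier is counted from the separated molecules. The blind forecast that the trifluoromethyl member would have the lower barrier holds: the barrier in electronic energy above the separated molecules at ωB97M-V/def2-TZVP//B3LYP-D3(BJ)/def2-SVP in the gas phase for the trifluoromethyl member, 10.3 kcal/mol, is lower than that for the methyl member, 21.4 kcal/mol. Next, the size of the gap: the blind forecast of 6.0 kcal/mol for the gap by which the trifluoromethyl member would lie below the other, both barriers taken in electronic energy above the separated molecules at ωB97M-V/def2-TZVP//B3LYP-D3(BJ)/def2-SVP in the gas phase, came out 5.1 kcal/mol too small. In the calculation, the barrier in electronic energy above the separated molecules at ωB97M-V/def2-TZVP//B3LYP-D3(BJ)/def2-SVP in the gas phase of the trifluoromethyl member lies 11.1 kcal/mol below that of the methyl member.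

What has to be known now is how each transition state is built. Bond orders are Wiberg bond orders in the IAO basis and charges are IAO charges, at B3LYP-D3(BJ)/def2-SVP. The bond to ask about is C5-C2, which ends on the carbon carrying the group. The optimised structures have 1.95 Å for C5-C2 and 2.13 Å for C7-O6 at the transition state of the methyl member and 1.93 Å for C5-C2 and 2.25 Å for C7-O6 at the transition state of the trifluoromethyl member. Does anything separate the two members at that bond and its atoms? The two members are about the same in the C5-C2 distance, the charge on C5, the charge on C7 and the charge on O6, all at the transition state. Then the other new bond, C7-O6. C7-O6 at the transition state of the methyl member, 2.13 Å, is shorter than that bond at the transition state of the trifluoromethyl member, 2.25 Å. How evenly do the two new bonds come in? At the transition state of the methyl member, C7-O6 is less advanced than C5-C2, and at the transition state of the trifluoromethyl member, C7-O6 is less advanced than C5-C2. What of C2 itself, the atom that bears the group? The charge on C2 at the transition state of the trifluoromethyl member, 0.11 e, is more negative than that at the transition state of the methyl member, 0.17 e. Where along the step does each saddle point stand? The transition state of the methyl member is central, and the transition state of the trifluoromethyl member is early. At the end of the step, the reaction energy in electronic energy between the separate, relaxed molecules of the two sides at ωB97M-V/def2-TZVP//B3LYP-D3(BJ)/def2-SVP in the gas phase for the methyl member, -11.7 kcal/mol, is higher than that for the trifluoromethyl member, -22.0 kcal/mol.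

A sceptic also asks how much hangs on the method. The barrier in electronic energy above the separated molecules at B3LYP-D3(BJ)/def2-SVP in the gas phase for the trifluoromethyl member, 5.6 kcal/mol, is lower than that for the methyl member, 17.9 kcal/mol.

Does the C7-O6 distance at the transition state go along with the barrier here?

In this pair the lower barrier in electronic energy above the separated molecules at ωB97M-V/def2-TZVP//B3LYP-D3(BJ)/def2-SVP in the gas phase goes with the longer C7-O6 distance at the transition state.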